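In `C[CH:3]=[O:8].[H]/[N:5]=[C:4](/C)O>>C[CH:3]1[O:8][C:4](C)(O)[NH:5]1` the bonds to make are N5-C3 and C4-O8, and C3-O8 and C4-N5 each drop to a single bond. The bonds that change in this step: a carbon-nitrogen bond forms, a carbon-oxygen bond forms, a carbon-nitrogen double bond becomes a single bond and a carbon-oxygen double bond becomes a single bond; the members of its class, steps that start from two molecules, drawn from a public data set and recomputed here, share this pattern. Membership goes by the changing bonds and by which of them share an atom, not by what else the molecules bear; the largest member has 9 non-hydrogen atoms.

One molecule, `C[CH:3]=[O:8]`, is acetaldehyde: C3 bears a methyl group and one hydrogen, and O8 is its carbonyl oxygen, bonded to nothing else. The other, `[H]/[N:5]=[C:4](/C)O`, is an imidic acid: C4 bears a methyl group and a hydroxyl group, and N5 bears one hydrogen. Each molecule brings one double bond to the step. The nitrogen N5 of the imidic acid attaches to the carbonyl carbon C3, and the carbonyl oxygen O8 attaches to the imidic carbon C4. At the saddle point C3, O8, C4 and N5 make up a ring of four atoms. What is new in the product, `C[CH:3]1[O:8][C:4](C)(O)[NH:5]1`, is a four-membered ring holding one nitrogen, one oxygen and two carbons. C3 now bears a methyl group, a hydrogen, O8 and N5; C4 now bears a methyl group, a hydroxyl group, O8 and N5. N5 is an amine nitrogen with its hydrogen, and O8 is an ether oxygen.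

Both barriers count from the separated molecules, at B3LYP-D3(BJ)/def2-SVP in the gas phase, with geometries and harmonic frequencies of that level; in this class two molecules meet at the saddle point. A barrier with zero-point energy is the electronic barrier plus the change in the energy that vibrations retain at absolute zero. This step has an electronic barrier of 33.4 kcal/mol; with zero-point energy it stands at 35.7 kcal/mol: a correction of +2.3 kcal/mol. 46 steps of the class are counted: their median correction is +1.6 kcal/mol, and four of five run from +0.9 kcal/mol to +2.3 kcal/mol; this step's correction lies at the upper end of that range. Adding 1.6 kcal/mol to the electronic barrier of each of these steps gave the one with zero-point energy to within 0.7 kcal/mol in at least four cases in five: the margin to keep. Applied here the rule yields 35.0 kcal/mol, the calculation 35.7 kcal/mol; that leaves 0.7 kcal/mol, which is inside the margin.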